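Let us begin with what is drawn on the board: `C1O[C@H]1COc1ccccc1C(=O)/[CH:4]=[CH:9]/c1occc1.[CH:5]1=[CH:6][CH:7]=[CH:2]C1.C(Nc1cc(cc(c1)C(F)(F)F)C(F)(F)F)(Nc1cc(cc(c1)C(F)(F)F)C(F)(F)F)=S>>[C@@H:5]12[CH:6]=[CH:7][C@H:2](C2)[C@@H:4]([C@H:9]1c1ccco1)C(=O)c1ccccc1OC[C@@H]1OC1.c1c(cc(C(F)(F)F)cc1C(F)(F)F)NC(=S)Nc1cc(C(F)(F)F)cc(c1)C(F)(F)F`. On the left, the substrate has a ketone whose carbonyl carbon is bonded to C4, and C4 is double-bonded to C9. C9 bears a furan ring. On its other side, the carbonyl carbon carries a benzene ring, and the ortho oxygen of that ring bears a methylene group and an epoxide. The cyclopentadiene has one double bond between C5 and C6 and another between C7 and C2, with a methylene group joining C5 to C2. The diaryl thiourea, with two trifluoromethyl groups on each aryl ring, is drawn unchanged on both sides. In the product, C9-C5 and C4-C2 are new bonds. C4-C9 becomes a single bond, C5-C6 and C7-C2 drop to single bonds, and C6-C7 rises to a double bond. As drawn, the step is a Diels-Alder reaction of an unsaturated carbonyl compound with a thiourea beside it.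

We want to know how high the barrier is and how long the new bonds are at the saddle point. Before any number, we hear a forecaster. The forecaster was shown the structures, the changing bonds, the method and the questions, and no number. The forecaster pictured the diaryl thiourea binding the ketone oxygen, and it reasoned that this should polarise the enone. The forecaster reasoned that the ketone draws electrons mainly from C9, so C9-C5 should be the shorter forming bond and C4-C2 the longer. The forecaster expected the furyl ring on C9 to temper that imbalance, since part of its conjugation with the alkene would be given up. For the barrier, the forecaster argued that the substituent on C9 and the lost conjugation should add to the climb, while the thiourea should take some of it off. The forecaster assumed that the reactants would bank some favourable contact between the partners, and that the transition state would regain part of it.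

Now we turn to the calculation. The origin of energies and coordinates is a neural network potential named OrbMol v2. The potential was built to copy ωB97M-V with def2-TZVPD. Energies and geometries both carry a correction from a small network taught on related steps at the potential's target DFT level. The measure is gas-phase electronic energy, from the starting minimum; at the reactant end the molecules lie together as a single complex.

Across the whole step we write down an energy change of -13.6 kcal/mol between the two end minima, with the products still together as one complex. For the climb, the calculation puts the step at a 22.3 kcal/mol barrier. The blind forecast of 17.0 kcal/mol for the barrier lies 5.3 kcal/mol under the calculated value. The start is one located arrangement of the partners, in one conformer, which need not be the lowest.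

Next come the bonds at the transition state. The bond orders are Wiberg values, computed with GFN2-xTB. In the substrate we see C4-C9 with a bond order of 1.37 at the saddle point. The cyclopentadiene ring shows C5-C6 with a bond order of 1.41, C6-C7 with a bond order of 1.40 and C7-C2 with a bond order of 1.50. The forming bonds carry C9-C5 with a bond order of 0.38 and C4-C2 with a bond order of 0.22.

For the distances, we write the product on the board with a C9-C5 distance of 1.57 Å at the product end and a C4-C2 distance of 1.58 Å at the end of the path. Beside it, the computed saddle point has C9-C5 measuring 2.06 Å in the transition structure. The guess of 2.15 Å for C9-C5 is 0.09 Å longer than the calculated value. The same structure gives a C4-C2 separation of 2.39 Å in the transition structure. The guess of 2.45 Å for C4-C2 is 0.06 Å longer than the calculated value. Not drawn is a hydrogen bond at all three points, from a hydrogen on nitrogen of the diaryl thiourea to a carbonyl oxygen. The drawing leaves out a hydrogen bond from another hydrogen on nitrogen of the diaryl thiourea to a carbonyl oxygen, present at all three points.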